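A: Before any calculation, the forecaster had the drawn structures and the bonds that change. Energies, lengths and bond orders stayed hidden from it. This is the step: `C[C:9]1([C:5](=O)c2ccccn2)[CH:4]=[CH:7][CH:3]=[CH:8]1>>C[C:9]1=[CH:8][CH:3]=[CH:7][C@@H:4]1[C:5](=O)c1ccccn1`.

B: What kind of step is that?

A: The step drawn here, read from left to right, is a [1,5]-sigmatropic shift of an acyl group around a cyclopentadiene ring.

B: What can anyone read off the drawing?

A: In the reactant, C9 is a ring carbon that carries a methyl group and the carbonyl carbon C5, and C5 also bears the pyridyl ring. C4 is a ring neighbour of C9. C5-C9 breaks and C5-C4 forms, so the carbonyl carbon moves to the next ring position. C9 keeps its methyl group, and C4 keeps its hydrogen. Around the ring, C9-C8 rises to a double bond, C7-C3 rises to a double bond, C4-C7 drops to a single bond and C3-C8 drops to a single bond.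

B: What did the forecaster make of the barrier?

A: The forecaster reasoned that the carbonyl carbon could accept electron density from the ring pi system at the transition state. The forecaster pictured the empty orbital of the carbonyl lying roughly parallel to that pi system. The pyridyl substituent was expected to add electron withdrawal that would help further. The forecaster concluded that the barrier should lie below that of a hydrogen shift on the same ring.

B: Where would that leave C5 at the transition state?

A: The forecaster pictured C5 bridging C9 and C4 nearly symmetrically, with two stretched partial bonds. The step should run downhill, with the methyl group ending up on a double bond. The forecaster reasoned that C5-C9 should therefore be a little shorter than C5-C4 at that point. Overall the transition state should be central.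

B: Then the calculation. What does the climb come to?

A: The level is ωB97X-D/def2-TZVP//B3LYP-D3(BJ)/def2-SVP in the gas phase, the energies are given in electronic energy and a barrier is counted from the reactant at its lowest located minimum, unless something else is named. The step costs a 26.1 kcal/mol barrier above the reactant at its lowest located minimum, in electronic energy at ωB97X-D/def2-TZVP//B3LYP-D3(BJ)/def2-SVP in the gas phase. The blind forecast of 21.0 kcal/mol for the barrier in electronic energy above the reactant at its lowest located minimum at ωB97X-D/def2-TZVP//B3LYP-D3(BJ)/def2-SVP in the gas phase lies 5.1 kcal/mol under the calculated value.

B: And the two ends of the step?

A: They are separated by a -5.7 kcal/mol reaction energy between the reactant and the product, each at its lowest located minimum, in electronic energy at ωB97X-D/def2-TZVP//B3LYP-D3(BJ)/def2-SVP in the gas phase.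

B: Now the shape of the path.

A: The path has a single stage.

B: On to the partial bonds. What happens to the one that breaks?

A: The path starts with C5-C9 at 1.54 Å at the reactant end of the path and reaches C5-C9 at 1.93 Å at the transition state. The forecast of 2.12 Å for C5-C9 is 0.19 Å longer than the calculated value.

B: And the new bond?

A: The product carries C5-C4 at 1.53 Å at the product end of the path, and the optimised saddle point has C5-C4 at 1.94 Å at the transition state. The forecast of 2.22 Å for C5-C4 is 0.28 Å longer than the calculated value. Side by side, C5-C4 at the transition state, 1.94 Å, and C5-C9, 1.93 Å, are about the same.

B: How far have the bonds come in electronic terms?

A: By bond order is meant the Wiberg bond order in the IAO basis, by charge the IAO charge, at B3LYP-D3(BJ)/def2-SVP. The transition state shows C5-C9 with a bond order of 0.43 at the transition state and C5-C4 with a bond order of 0.40. Put as progress, C5-C4 has made 42% of its change in bond order, and C5-C9 has made 55% of its change in bond order.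

B: What about the ring?

A: On the ring, the transition state has C9-C8 with a bond order of 1.29 and C7-C3 with a bond order of 1.40. Next to them stand C4-C7 with a bond order of 1.37 and C3-C8 with a bond order of 1.47.

B: And the overall position of the saddle point?

A: The two forming and breaking bonds have made 48% of their change in bond order on average. The blind forecast that the transition state would be central holds: the saddle point is central.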